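The forecaster's first thought on seeing the structures was that this should be a formal ring closure of the carbonyl group onto the alkene, giving a four-membered ring. Before I retell the rest, the bookkeeping from the drawings. The reaction is `C[C:5](O)=[O:3].N[C:6](N)=[CH2:4]>>C[C@@:5]1(O)[O:3][CH2:4][C:6]1(N)N`. To fix the names, partner A is `[CH2:4]=[C:6](N)N`, which bears C4 and C6, and partner B is `C[C:5](=[O:3])O`, which bears O3 and C5. Two bonds form, C5-C6 and O3-C4. In the drawn product every bond of the ring is single. The methyl and hydroxyl groups stay on C5, and both amino groups stay on C6.

Now the reasoning. The forecaster argued that a thermal closure of this type would need polarization of the two partners to come cheaply. It reasoned that the two amino groups would push electron density onto C4 and leave C6 as the poor end of the alkene. To the forecaster C5 was the electrophilic site of the carbonyl group and O3 the nucleophilic one. The forecaster concluded that the new bonds would pair like with like, oxygen with the nucleophilic carbon and the carbonyl carbon with the poor end. It reasoned that neither bond would therefore profit from matching polarity, so it expected a forced closure with both partners distorted toward the product. The barrier was expected to come out high on these grounds, and the forecaster committed to one figure for it.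

On the look of the saddle point, the forecaster reasoned that a small ring bought with a carbonyl pi bond and a conjugated alkene should cost energy overall. The forecaster inferred that the transition state should then lie late, with both forming bonds already rather short. It guessed that C5-C6 would be the somewhat longer of the two contacts.

That is the forecast; from here on, the calculation. I start with geometry. At the saddle point the reacting atoms close a ring of four atoms, and the optimised structure has C5-C6 measuring 2.05 Å at the transition state. The forecast of 2.15 Å for C5-C6 came out 0.10 Å too long, which counts as a hit. For reference, the same contact ends as C5-C6 measuring 1.58 Å at the product end of the path. The carbon-oxygen contact comes next, and the saddle point shows O3-C4 measuring 1.95 Å at the transition state. On this second distance, the forecast of 2.05 Å for O3-C4 came out 0.10 Å too long, which counts as a hit. The finished bond is O3-C4 measuring 1.43 Å at the product end of the path. The saddle point carries a single imaginary frequency of 1170i cm-1.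

A note on conventions before anything electronic: charges are IAO charges and bond orders are Wiberg bond orders in the IAO basis. The partners exchange some charge on the way, and partner A has given up 0.12 e of charge at the transition state.

Orbital energies and reaction energies come next, and their convention is noted here for my later self: what follows is electronic energy at B3LYP-D3(BJ)/def2-SVP in the gas phase wherever nothing else is named, with each barrier counted from the complex of the two partners. The frontier orbitals give the direction of that flow a background, because the gap from the HOMO of partner A to the LUMO of partner B, 5.4 eV, is smaller than the gap from the HOMO of partner B to the LUMO of partner A, 9.0 eV. The overall balance of the step is a reaction energy in electronic energy between the minima at the two ends of the path at B3LYP-D3(BJ)/def2-SVP in the gas phase that comes to 26.8 kcal/mol. The climb to the saddle point is an 87.0 kcal/mol barrier in electronic energy above the complex of the two partners at B3LYP-D3(BJ)/def2-SVP in the gas phase. As for the height, the blind forecast of 42.0 kcal/mol for the barrier in electronic energy above the complex of the two partners at B3LYP-D3(BJ)/def2-SVP in the gas phase came out 45.0 kcal/mol too low.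

What remains is how far the bonds have come at the top. As to the course of the path, along the path the bonds change in one stage. Computed bond orders say that the bond order of C5-C6 at the transition state, 0.35, and that of O3-C4, 0.35, are about the same. The two old pi bonds appear as C6-C4 with a bond order of 1.24 at the transition state and C5-O3 with a bond order of 1.19. Counted as progress, on average the two forming bonds stand at 38% of their change in bond order. The blind forecast that the transition state would be late does not hold: this is an early transition state.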